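Notes to self on what a quoted barrier means, using one cycloaddition as the case. The diene `Cl[C:2]1=[CH:9][CH:3]=[CH:7]C1` is a five-membered ring with chlorine on C2, one end of the diene; the other end, C7, carries only hydrogen. The alkene `O=C[C:8](F)=[CH2:6]` has fluorine and the aldehyde group both on C8, while C6 is a plain methylene end. Read off the product `O=C[C@@:8]1(F)[C@H:7]2C[C@:2](Cl)([CH:9]=[CH:3]2)[CH2:6]1`: C2-C6 forms and C7-C8 forms, so the chlorine-bearing carbon joins the methylene end and C7 joins the carbon with fluorine and aldehyde. C9-C3 rises to a double bond, while C2-C9, C3-C7 and C6-C8 drop to single bonds. The reacting atoms make a ring of six at the saddle point, which is exo, with the aldehyde carbonyl s-cis to the reacting C6-C8 double bond.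

How high is the saddle point, and how far does the answer depend on the kind of energy and on the zero? Convention for these notes: energies are given in electronic energy at ωB97M-V/def2-TZVP//B3LYP-D3(BJ)/def2-SVP in the gas phase, unless something else is named, and a barrier is counted from the separated molecules. The calculation gives a barrier in electronic energy above the separated molecules at ωB97M-V/def2-TZVP//B3LYP-D3(BJ)/def2-SVP in the gas phase that comes to 12.4 kcal/mol.

Now the kinds of energy, one at a time. With vibrations at rest included, going from electronic energy to electronic energy with zero-point energy at B3LYP-D3(BJ)/def2-SVP in the gas phase raises the barrier, counted from the separated molecules, by 1.7 kcal/mol. Next, going from electronic energy to enthalpy at B3LYP-D3(BJ)/def2-SVP in the gas phase moves the barrier, counted from the separated molecules, by 0.9 kcal/mol, which counts as about the same. The free energy comes out as a barrier in free energy (harmonic, 1 atm) above the separated molecules at ωB97M-V/def2-TZVP//B3LYP-D3(BJ)/def2-SVP in the gas phase that comes to 27.6 kcal/mol. Treating the low modes differently leaves a barrier in free energy (low modes after Grimme, 1 atm) above the separated molecules at ωB97M-V/def2-TZVP//B3LYP-D3(BJ)/def2-SVP in the gas phase that comes to 27.8 kcal/mol. The standard state of a free energy for dissolved species is a fixed reference concentration for every species, in place of a fixed reference pressure. With that reference, the same saddle point has a barrier in free energy (harmonic, 1 M) above the separated molecules at ωB97M-V/def2-TZVP//B3LYP-D3(BJ)/def2-SVP in the gas phase that comes to 25.7 kcal/mol.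

Then the zero. What does the count look like when it starts at the complex that the two partners form? From that starting point the computed value is a barrier in electronic energy above the complex of the two partners at ωB97M-V/def2-TZVP//B3LYP-D3(BJ)/def2-SVP in the gas phase that comes to 18.1 kcal/mol. In free energy the same zero gives a barrier in free energy (harmonic, 1 atm) above the complex of the two partners at ωB97M-V/def2-TZVP//B3LYP-D3(BJ)/def2-SVP in the gas phase that comes to 21.8 kcal/mol. How far apart do the two zeros lie at the level of the geometry? There, counted from the complex of the two partners the barrier in electronic energy at B3LYP-D3(BJ)/def2-SVP in the gas phase is 7.9 kcal/mol higher than counted from the separated molecules. The depth of the complex is no sharp number here: in a double-zeta basis close partners borrow each other's basis functions, and that lowers both the complex and the transition state by a few kcal/mol against the separated molecules.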